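`COc1ccc([N@@+:2](C)([CH2:4][C:9]#[CH:6])[O-:5])cc1`

Bonds to track: C6-O5 forms and C4-N2 breaks, in `COc1ccc([N@@+:2](C)([CH2:4][C:9]#[CH:6])[O-:5])cc1>>COc1ccc([N:2](C)[O:5][CH:6]=[C:9]=[CH2:4])cc1`. The step drawn here, read from left to right, is a [2,3] shift of propargylamine N-oxides to O-allenyl hydroxylamines.

On the left stands an amine oxide. N2 carries four different substituents: O5, a methyl group, a benzene ring with a methoxy group para to N2, and the methylene carbon C4 of a propargyl chain. N2 is drawn with a formal positive charge and a defined configuration, and O5 is drawn with a formal negative charge and a single bond to N2. In the chain, C4 is bonded to C9, and C9 is joined by a triple bond to C6, the end carbon, which bears one hydrogen. On the right stands a neutral hydroxylamine: N2 has three substituents, O5 links N2 to C6, and neither N2 nor O5 has a formal charge. C4 is now the end of the chain, a methylene carbon with two hydrogens. C9-C4 rises to a double bond. C6-C9, a triple bond in the reactant, is a double bond in the product. C6, C9 and C4 make up an allene with C9 at its centre.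

A reaction energy is the difference between the reactant and the product, each at its lowest located minimum; the two levels differ in how the energy is computed, not in the structures: the geometries are those of B3LYP-D3(BJ)/def2-SVP; the energies are electronic, in the gas phase. The reaction energy of this step is -23.7 kcal/mol at B3LYP-D3(BJ)/def2-SVP, -19.1 kcal/mol at B3LYP-D3(BJ)/def2-TZVP, a shift of +4.6 kcal/mol. Within the class, over 36 counted steps, the median shift is +4.8 kcal/mol and eight of ten fall between +4.1 kcal/mol and +6.2 kcal/mol; this step, one of those counted, lies inside that span. For a further step of this class, the reaction energy at B3LYP-D3(BJ)/def2-TZVP is estimated as the one at B3LYP-D3(BJ)/def2-SVP plus 4.8 kcal/mol; 1.4 kcal/mol is the margin (how far that span reaches from its median); it is the shift's spread that the margin measures: how near either level comes to the true value is another matter. Worked on this step, -23.7 kcal/mol plus 4.8 kcal/mol makes -18.9 kcal/mol, against -19.1 kcal/mol at B3LYP-D3(BJ)/def2-TZVP, a gap of 0.2 kcal/mol, inside the margin; the rule aside, 4.6 kcal/mol separates the value at B3LYP-D3(BJ)/def2-SVP from the value at B3LYP-D3(BJ)/def2-TZVP.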